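Let us put the reaction on the board, one of its two forms as drawn: `O=C1CC[N+:7](=[CH2:3])[N-:2]1.COCC[C:1]#[CH:6]>>COCC[C:1]1=[CH:6][CH2:3][N:7]2CCC(=O)[N:2]21`. Two bonds have to form here, C3-C6 and N2-C1. C3-N7 drops to a single bond, and C6-C1, drawn triple in the alkyne, is drawn double in the product. No atom loses a bonded neighbour outright.

Now let us look at the two molecules one at a time. In `O=C1CC[N+:7](=[CH2:3])[N-:2]1` the methylene carbon C3 is double-bonded to N7, which carries the formal positive charge, and N2, next to the carbonyl group, carries the formal negative charge. N2 and N7 are bonded to each other in a five-membered ring. In `COCC[C:1]#[CH:6]` the two ends of the triple bond are different: C1 bears the chain with the methoxy group, and C6 bears a hydrogen.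

That difference gives us a fork. On the substituted carbon at nitrogen path, the chain-bearing C1 bonds to N2 and C6 bonds to C3, and we arrive at `COCC[C:1]1=[CH:6][CH2:3][N:7]2CCC(=O)[N:2]12`. On the substituted carbon at carbon path, C3-C1 and N2-C6 form, and we arrive at `COCCC1=CN2C(=O)CCN2C1`. Both products have two five-membered rings sharing the nitrogen-nitrogen bond. The two routes use the same atoms of the ring molecule and differ in which alkyne carbon each of those atoms meets.

So what is open? How far has each new bond come at its transition state? How high does each transition state stand? Which path has the lower barrier, and what differs between the two saddle points?

One convention for the board: the bond orders are of Wiberg's kind, in the IAO basis and the charges are IAO charges, at B3LYP-D3(BJ)/def2-SVP.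

We begin with the geometries. For the substituted carbon at nitrogen path, we write down 2.11 Å for C3-C6 and 2.45 Å for N2-C1 at the transition state of the substituted carbon at nitrogen path. Which of those two bonds has come further? C3-C6 is further along than N2-C1 at the transition state of the substituted carbon at nitrogen path. Beside that entry we write 2.21 Å for C3-C1 and 2.23 Å for N2-C6 at the transition state of the substituted carbon at carbon path. And where do the two saddle points stand along their paths? In the calculation, the transition state is early in both paths.

Now the heights. What follows is electronic energy at ωB97M-V/def2-TZVP on geometries from B3LYP-D3(BJ)/def2-SVP in the gas phase, with each barrier counted from the separated molecules, wherever nothing else is named. From the substituted carbon at nitrogen path to the substituted carbon at carbon path the barrier in electronic energy above the separated molecules at ωB97M-V/def2-TZVP//B3LYP-D3(BJ)/def2-SVP in the gas phase goes up by 5.3 kcal/mol, from 8.0 kcal/mol to 13.3 kcal/mol. For the fork on the board, the substituted carbon at nitrogen path is favoured over the substituted carbon at carbon path, of the paths computed.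

What sets the two saddle points apart? We take the charges atom by atom, beginning with the formally negative nitrogen. At that atom, the charge on N2 at the transition state of the substituted carbon at carbon path, -0.29 e, is more positive than that at the transition state of the substituted carbon at nitrogen path, -0.32 e. Its partner end in the ring molecule is C3, and here we note a charge of -0.15 e on C3 at the transition state of the substituted carbon at nitrogen path beside a charge of -0.17 e on C3 at the transition state of the substituted carbon at carbon path. What of the alkyne carbons? The substituted carbon at nitrogen path shows a charge of -0.27 e on C6 at the transition state of the substituted carbon at nitrogen path and a charge of 0.03 e on C1. The substituted carbon at carbon path shows a charge of -0.19 e on C6 at the transition state of the substituted carbon at carbon path and a charge of -0.09 e on C1.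

Then we turn to the two bicyclic products themselves. Comparing them, the reaction energy in electronic energy between the separate, relaxed molecules of the two sides at ωB97M-V/def2-TZVP//B3LYP-D3(BJ)/def2-SVP in the gas phase on the substituted carbon at carbon path, -56.3 kcal/mol, is higher than that on the substituted carbon at nitrogen path, -60.2 kcal/mol.

We finish with the barriers at the level of the geometries: the barrier in electronic energy above the separated molecules at B3LYP-D3(BJ)/def2-SVP in the gas phase on the substituted carbon at nitrogen path, 1.8 kcal/mol, is lower than that on the substituted carbon at carbon path, 8.7 kcal/mol.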